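The forecaster in this case worked from the drawn structures, the bonds that change, the level of theory and the medium, and it had no number from the calculation: no energy, no distance, no bond order. What it could read is what any reader can read from the reaction as drawn, `C[C:8](=O)[O:3]/[CH:1]=[C:9](/C1CCCC1)[C:6](C)=[O:4]>>C[C:8](=O)[O:4]/[C:6](C)=[C:9](/C1CCCC1)[CH:1]=[O:3]`.

The step drawn here, read from left to right, is a 1,5-shift of an acyl group between the two oxygens of an enol ester of a 1,3-dicarbonyl compound.

In the reactant, O3 joins the acetyl carbon C8 to C1, and C1 is double-bonded to C9. C9 also carries a cyclopentyl group and C6, and C6 carries a methyl group and the carbonyl oxygen O4. Reading across the arrow, O4-C8 forms and O3-C8 breaks. Between the two oxygens, C1-O3 rises to a double bond and O4-C6 drops to a single bond, while C6-C9 rises to a double bond and C9-C1 drops to a single bond. C1 thus ends as an aldehyde carbon, and C6 ends as an enol carbon that bears the methyl group and the acetylated oxygen. The cyclopentyl group stays on C9 on both sides. The drawing leaves three things open: the lengths of the two bonds to C8 at the transition state, the place of that transition state along the path, and the height of the barrier.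

The forecaster pictured a cyclic transition state with C8 partly bonded to both oxygens. The forecaster reasoned that O4 was a reasonable nucleophile toward an ester carbon. The forecaster judged the two sides of the reaction to be close in energy. The forecaster argued that the new aldehyde would cost roughly what the extra substitution on the double bond gained. A step with so even a balance should have a central transition state, midway between the two ends of the path. The two bonds to C8 should then be nearly equal in length and stretched beyond a normal single bond, and the breaking one should be a shade the shorter. The forecaster expected a cost in energy from the tetrahedral acyl carbon and from the partial loss of ester and enone conjugation. The forecaster reasoned that this cost would set the barrier.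

The distances can be taken up one bond at a time, starting with the bond that breaks. Along the path the calculation has an O3-C8 distance of 1.37 Å at the reactant end of the path, and then an O3-C8 distance of 1.74 Å at the transition state. The forecast of 1.95 Å for O3-C8 was 0.21 Å too long.

Now the bond that forms. Read from the other end of the path, the calculation has an O4-C8 distance of 1.38 Å at the product end of the path, and then an O4-C8 distance of 1.73 Å at the transition state. The forecast of 2.00 Å for O4-C8 was 0.27 Å too long.

Distances alone say nothing about electrons, so the next quantities are charges and bond orders. For these, the charges are IAO charges and the bond orders are of Wiberg's kind, in the IAO basis, at B3LYP-D3(BJ)/def2-SVP. The computed charges start at the migrating carbon with 0.54 e on C8 at the reactant end of the path, and then 0.55 e on C8 at the transition state. The oxygen that gives up the acyl group shows -0.32 e on O3 at the reactant end of the path, and then -0.38 e on O3 at the transition state. The oxygen that takes it up shows -0.41 e on O4 at the reactant end of the path, and then -0.38 e on O4 at the transition state.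

Turning to the bonds themselves, the acyl carbon shows O4-C8 with a bond order of 0.48 and O3-C8 with a bond order of 0.47. The carbon chain shows C6-C9 with a bond order of 1.32 and C9-C1 with a bond order of 1.38. The remaining bonds to oxygen show C1-O3 with a bond order of 1.43 and O4-C6 with a bond order of 1.40.

Set against the two ends of the path, O4-C8 stands at 48% of its change in bond order, while O3-C8 stands at 55% of its change in bond order. On average the two forming and breaking bonds stand at 51% of their change in bond order. The blind forecast that the transition state would be central holds: the transition state is central.

What remains is the height of the climb. Barriers are counted from the reactant at its lowest located minimum; unless something else is named they are given in electronic energy, in the gas phase, at ωB97M-V/def2-TZVP//B3LYP-D3(BJ)/def2-SVP. For this step the calculation gives a barrier of 20.1 kcal/mol in electronic energy above the reactant at its lowest located minimum at ωB97M-V/def2-TZVP//B3LYP-D3(BJ)/def2-SVP in the gas phase. The blind forecast of 28.0 kcal/mol for the barrier in electronic energy above the reactant at its lowest located minimum at ωB97M-V/def2-TZVP//B3LYP-D3(BJ)/def2-SVP in the gas phase was 7.9 kcal/mol too high.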